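I read the drawn structures before anything else. The reactant is `C[NH:2][CH2:9]/[N:4]=[C:1](/N)O`. C1 carries an amino group and a hydroxyl group, and it is double-bonded to N4. N4 is bonded to the methylene carbon C9. C9 is bonded to N2, and N2 carries a methyl group and one hydrogen. The product is `C[NH:2][C:1](N)(O)[N:4]=[CH2:9]`. There C1 has four single bonds, and C9 is a terminal methylene group double-bonded to N4.

Now I list the changes. N2-C1 forms. C9-N2 breaks. C1-N4 drops to a single bond. C9-N4 rises to a double bond. The four reacting atoms are N2, C9, N4 and C1, so they make a four-membered ring at the saddle point. The methylamino group sits on C9 in the reactant and on C1 in the product.

What would one expect from the structures alone? The forecaster pictured a push from the N4 lone pair toward C9 while the N2 lone pair reached for C1. The forecaster reasoned that the amino and hydroxyl groups feed electron density into C1, so that C1 should be a poor electrophile. It reasoned that the small ring would give poor orbital overlap, so the barrier should be high, though it expected help from the N4 lone pair. The forecaster thought that the product gives up the conjugation around C1, so it expected a late transition state. N2 should then already be close to C1, and the bond to C9 was expected to be well stretched. The forecaster argued that the departing bond would keep partial character through delocalisation with N4, so that the forming bond should be the further advanced one.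

I take the geometry of the saddle point. The calculation gives 1.63 Å for N2-C1 and 1.84 Å for C9-N2 at the transition state. On the forming bond, the forecast of 1.85 Å for N2-C1 came out 0.22 Å too long. On the breaking bond, the forecast of 2.10 Å for C9-N2 came out 0.26 Å too long.

How far has each bond come? I need a convention for that: charges are IAO charges and bond orders are Wiberg bond orders in the IAO basis, at B3LYP-D3(BJ)/def2-SVP on the data set's geometries. The calculation gives N2-C1 with a bond order of 0.75 at the transition state and C9-N2 with a bond order of 0.58. In shares of the change, N2-C1 has made 77% of its change in bond order, and C9-N2 has made 41% of its change in bond order. On which bond is further along: the blind forecast that N2-C1 would be further along than C9-N2 at the transition state holds: at the transition state, C9-N2 is less advanced than N2-C1. The other two ring bonds show C1-N4 with a bond order of 1.12 at the transition state and C9-N4 with a bond order of 1.35. Where does the saddle point stand between the two sides? By the calculation, on average the two forming and breaking bonds stand at 59% of their change in bond order, and this is a central transition state.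

Now the energies. For these, the level is B3LYP-D3/TZVP in the gas phase and the energies are given in electronic energy, unless something else is named; a barrier is counted from the reactant as the data set optimised it on its own. The energies are the RGD1 data set's own, at B3LYP-D3/TZVP; the set assigned the saddle point to this reaction with a trained classifier and reports no path followed from it at a DFT level; bond orders and charges are ours, at B3LYP-D3(BJ)/def2-SVP on the data set's geometries. The calculation gives a 58.4 kcal/mol barrier in electronic energy at B3LYP-D3/TZVP in the gas phase (above the reactant as the data set optimised it on its own). On that height, the blind forecast of 42.0 kcal/mol for the barrier in electronic energy at B3LYP-D3/TZVP in the gas phase (above the reactant as the data set optimised it on its own) came out 16.4 kcal/mol too low. How do the two sides compare? The calculation gives a reaction energy of 9.7 kcal/mol in electronic energy at B3LYP-D3/TZVP in the gas phase (between the molecules of the two sides, each as the data set optimised it on its own). For the way back, the calculation gives a reverse barrier of 48.7 kcal/mol in electronic energy at B3LYP-D3/TZVP in the gas phase (above the product as the data set optimised it on its own).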